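The reactant is an open chain in which a guanidine-like carbon carries an imino group, an amino group and a nitrogen that is doubly bonded to a carbon bearing a methyl group and a formyl group: `[H]/N=[C:6](\[N:4]=[C:9](\C)[CH:1]=O)[NH2:7]>>C[C:9]#[N:4].N=[C:6]=[NH:7].O=[CH2:1]`. Three molecules come out of it, acetonitrile, carbodiimide and formaldehyde. In this step C1-H7 forms, while N7-H7, C6-N4 and C9-C1 break, within a ring of six reacting atoms at the transition state. In the calculation, where the path ends, the product molecules lie side by side in one complex.

Atom by atom, the IAO charge, at B3LYP-D3(BJ)/def2-SVP, in e at the reactant end of the path, then at the transition state, then at the product end: H7 0.26, 0.19, 0.13; N7 -0.49, -0.47, -0.50; C6 0.36, 0.37, 0.34; N4 -0.25, -0.25, -0.26; C9 0.13, 0.17, 0.19; C1 0.22, 0.07, 0.15. C1 is the formyl carbon, doubly bonded to oxygen and joined to the imine carbon C9 in the reactant, and on the way to the transition state C1 has become more negative by 0.15 e: the largest such shift among the named atoms.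

Once more in the order reactant end of the path, transition state, product end, the bonds that change have these Wiberg orders (IAO basis, at B3LYP-D3(BJ)/def2-SVP): C1-H7 0.00, 0.46, 0.90; N7-H7 0.91, 0.43, 0.02; C6-N4 1.02, 0.43, 0.00; C9-C1 0.97, 0.22, 0.00; C6-N7 1.14, 1.48, 1.89; C9-N4 1.85, 2.49, 2.86. C9-C1 is the bond between the imine carbon and the formyl group, and C1-H7 joins the formyl carbon to the hydrogen that comes from the amino group; of the bonds that form or break, C9-C1, which breaks, has come furthest at the transition state, 77% of its change in bond order, and C1-H7, which forms, least, 51%. Over the bonds that form or break (C1-H7, N7-H7, C6-N4 and C9-C1), and not over those that only change their order, the synchronicity at the transition state comes to 0.91; at 1 all of them would have gone through the same share of their change in bond order. Added up over the changing bonds that end at one atom, the Wiberg orders at the reactant end of the path, at the transition state and at the product end come to: C1 (C1-H7 and C9-C1): 0.97, 0.68, 0.90, lowest at the transition state. For the fragmentation of the chain through the ring that runs over H7, N7, C6, N4, C9 and C1, the calculation gives an 85.1 kcal/mol barrier in electronic energy above the minimum at the reactant end of the path at ωB97M-V/def2-TZVP//B3LYP-D3(BJ)/def2-SVP in the gas phase.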